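A: Begin with what the forecaster could see. It had the two drawn structures, `N[c:5]1[c:8](O)[c:4](=O)[c:2]1=O` and `NC(=C=O)C(O)=C=O`, the list of bonds that change, the level and the medium. It had no energy, no length and no bond order from the calculation.

B: And what do the drawings alone say?

A: The reactant is a ring of four carbon atoms. C5 bears the amino group, C8 bears the hydroxy group, and C4 and C2 each carry a carbonyl oxygen. C4-C2 breaks, and the ring opens to a chain with a ketene unit at each end.

B: How did the forecaster argue toward a barrier?

A: The forecaster reasoned that the amino and hydroxy groups push electron density into the two carbonyl groups of the closed ring. It reasoned that this arrangement should stabilise the closed form. In the open chain the same groups were expected to help the ketene units less. The forecaster concluded that the open form would lie above the closed one in energy, and that the barrier should therefore exceed that of a ring without these groups.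

B: And the geometry of the saddle point?

A: The forecaster pictured C4-C2 stretched beyond an ordinary single bond, with the carbonyl groups expected to be partly rotated already. The forecaster inferred that the transition state should be late, because it thought the product uphill.

B: Then to the calculation. Where does C4-C2 start, and where does it stand at the top?

A: The optimised geometries show a C4-C2 distance of 1.56 Å at the reactant end of the path and a C4-C2 distance of 2.33 Å at the transition state. On that length, the forecast of 2.05 Å for C4-C2 is 0.28 Å shorter than the calculated value.

B: A distance is one way to follow the bond. What about the bond orders?

A: A convention must come in here: bond orders are Wiberg bond orders in the IAO basis and charges are IAO charges, at B3LYP-D3(BJ)/def2-SVP. The saddle point has C4-C2 with a bond order of 0.20 at the transition state, and C4-C2 has made 80% of its change in bond order. Around the ring of four reacting atoms, the calculation finds C4-C8 with a bond order of 1.40, C2-C5 with a bond order of 1.39 and C8-C5 with a bond order of 1.10.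

B: Is there any intermediate stop along the way?

A: In the computed profile the path has a single stage.

B: Where, then, does the saddle point lie along that path?

A: The blind forecast that the transition state would be late holds: this is a late transition state.

B: Now the energies. Counted from where, and in what terms?

A: For all energies here, barriers are counted from the minimum at the reactant end of the path; unless something else is named they are given in electronic energy, in the gas phase, at M06-2X/def2-TZVP//B3LYP-D3(BJ)/def2-SVP. The opening of the ring comes with a reaction energy in electronic energy between the minima at the two ends of the path at M06-2X/def2-TZVP//B3LYP-D3(BJ)/def2-SVP in the gas phase that comes to 30.9 kcal/mol.

B: And how high is the climb to the saddle point?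

A: The ring opening has a barrier of 41.3 kcal/mol in electronic energy above the minimum at the reactant end of the path at M06-2X/def2-TZVP//B3LYP-D3(BJ)/def2-SVP in the gas phase. As to this height, the blind forecast of 36.0 kcal/mol for the barrier in electronic energy above the minimum at the reactant end of the path at M06-2X/def2-TZVP//B3LYP-D3(BJ)/def2-SVP in the gas phase lies 5.3 kcal/mol under the calculated value.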